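I read the bonds off `CC(C)CC(C)(C)[C:6]#[CH:8].Cl[B:4](Cl)[Cl:5]>>CC(C)CC(C)(C)/[C:6](=[CH:8]/[Cl:5])[B:4](Cl)Cl`: C6-B4 forms, C8-Cl5 forms, B4-Cl5 breaks. C6 holds the alkyl chain and C8 holds the hydrogen. Boron ends up on C6 and Cl5 ends up on C8. The C6-C8 link is drawn triple on the left and double on the right. That settles the atoms I have to watch.

The step drawn here, read from left to right, is a haloboration of an alkyne, boron and the halogen adding to one side over four centres.

Now the structures I work with. The saddle point and the minima on both sides were optimised at B3LYP-D3(BJ)/def2-SVP. Every other level is a single point on those geometries. I have three questions. What barrier does the geometry's own level give? What does each other level give for this saddle point? How far does each value stand from the first one? I take them in that order.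

Unless something else is named, an energy here is an electronic energy at B3LYP-D3(BJ)/def2-SVP in the gas phase and a barrier is counted from the separated molecules. My reference is an 11.7 kcal/mol barrier at B3LYP-D3(BJ)/def2-SVP in the gas phase, in electronic energy, above the separated molecules.

Next I hold the structures still and go through the levels, one functional after another. Swapping the basis set, the calculation gives a 12.1 kcal/mol barrier at B3LYP-D3(BJ)/6-31G(d)//B3LYP-D3(BJ)/def2-SVP in the gas phase, in electronic energy, above the separated molecules. I turn to another functional and write down a 17.0 kcal/mol barrier at M06-2X/6-311+G(d,p)//B3LYP-D3(BJ)/def2-SVP in the gas phase, in electronic energy, above the separated molecules. A second basis set on that one brings a 19.5 kcal/mol barrier at M06-2X/def2-TZVP//B3LYP-D3(BJ)/def2-SVP in the gas phase, in electronic energy, above the separated molecules. The next functional on my list yields a 14.0 kcal/mol barrier at PBE0-D3(BJ)/def2-TZVP//B3LYP-D3(BJ)/def2-SVP in the gas phase, in electronic energy, above the separated molecules. The final level comes out with a 17.0 kcal/mol barrier at ωB97M-V/def2-TZVP//B3LYP-D3(BJ)/def2-SVP in the gas phase, in electronic energy, above the separated molecules.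

Now the whole step, product against reactants. What does each level say? I begin at the reference level, with a -18.5 kcal/mol reaction energy at B3LYP-D3(BJ)/def2-SVP in the gas phase, in electronic energy, between the separate, relaxed molecules of the two sides. The basis-set swap brings a -19.6 kcal/mol reaction energy at B3LYP-D3(BJ)/6-31G(d)//B3LYP-D3(BJ)/def2-SVP in the gas phase, in electronic energy, between the separate, relaxed molecules of the two sides. The following entry is a -13.9 kcal/mol reaction energy at M06-2X/6-311+G(d,p)//B3LYP-D3(BJ)/def2-SVP in the gas phase, in electronic energy, between the separate, relaxed molecules of the two sides. After it I note a -12.9 kcal/mol reaction energy at M06-2X/def2-TZVP//B3LYP-D3(BJ)/def2-SVP in the gas phase, in electronic energy, between the separate, relaxed molecules of the two sides. Then comes a -18.4 kcal/mol reaction energy at PBE0-D3(BJ)/def2-TZVP//B3LYP-D3(BJ)/def2-SVP in the gas phase, in electronic energy, between the separate, relaxed molecules of the two sides. My list closes with a -14.4 kcal/mol reaction energy at ωB97M-V/def2-TZVP//B3LYP-D3(BJ)/def2-SVP in the gas phase, in electronic energy, between the separate, relaxed molecules of the two sides.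

That leaves my third question, and I keep the same order of levels for it. I start with the basis-set swap: set against B3LYP-D3(BJ)/def2-SVP, B3LYP-D3(BJ)/6-31G(d)//B3LYP-D3(BJ)/def2-SVP moves the barrier, counted from the separated molecules, by 0.4 kcal/mol: the two values count as about the same; both barriers are in electronic energy in the gas phase. On to the next level: set against B3LYP-D3(BJ)/def2-SVP, M06-2X/6-311+G(d,p)//B3LYP-D3(BJ)/def2-SVP raises the barrier, counted from the separated molecules, by 5.3 kcal/mol; both barriers are in electronic energy in the gas phase. With the second basis set, set against B3LYP-D3(BJ)/def2-SVP, M06-2X/def2-TZVP//B3LYP-D3(BJ)/def2-SVP raises the barrier, counted from the separated molecules, by 7.8 kcal/mol; both barriers are in electronic energy in the gas phase. One more functional: set against B3LYP-D3(BJ)/def2-SVP, PBE0-D3(BJ)/def2-TZVP//B3LYP-D3(BJ)/def2-SVP raises the barrier, counted from the separated molecules, by 2.3 kcal/mol; both barriers are in electronic energy in the gas phase. And for the final level, set against B3LYP-D3(BJ)/def2-SVP, ωB97M-V/def2-TZVP//B3LYP-D3(BJ)/def2-SVP raises the barrier, counted from the separated molecules, by 5.3 kcal/mol; both barriers are in electronic energy in the gas phase.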